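Read from the drawn structures, the step is `C[SiH:2](C)[O:3]/[CH:6]=[CH:4]\[C:9](C1CCC1)=[O:8]>>C[SiH:2](C)[O:8]/[C:9](C1CCC1)=[CH:4]\[CH:6]=[O:3]`. Si2 carries two methyl groups and a hydrogen and sits on O3. O3 is attached to C6, C6 is doubly bonded to C4, and C4 is joined to the carbonyl carbon C9, which bears O8 and a cyclobutyl ring. Across the arrow O8-Si2 forms and O3-Si2 breaks, C9-C4 and C6-O3 rise to double bonds, and O8-C9 and C4-C6 drop to single bonds.

As drawn, from left to right, this step is a 1,5-shift of a silyl group between the two oxygens of a silyl enol ether of a 1,3-dicarbonyl compound.

The forecaster reasoned that the cis double bond would place O3 and O8 on the same side. It pictured silicon bridging both oxygens in a trigonal bipyramidal arrangement. It reasoned that the bond forming at O8 would continuously compensate for the bond breaking at O3. It thought that silicon would tolerate five-coordination well. For the balance between the two isomers, the forecaster reasoned that the more substituted enol ether of the product would be stabilising. It expected the ketone carbonyl of the reactant to be intrinsically more stable than the aldehyde carbonyl of the product. It also expected contact between the cyclobutyl group and the silyl group to count against the product. The forecaster concluded that these two costs would outweigh the gain and leave the product slightly uphill.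

Barriers are counted from the reactant at its lowest located minimum; unless something else is named they are given in electronic energy, in the gas phase, at ωB97M-V/def2-TZVP//B3LYP-D3(BJ)/def2-SVP. The calculation assigns the saddle point a 7.6 kcal/mol barrier in electronic energy above the reactant at its lowest located minimum at ωB97M-V/def2-TZVP//B3LYP-D3(BJ)/def2-SVP in the gas phase. The blind forecast of 20.0 kcal/mol for the barrier in electronic energy above the reactant at its lowest located minimum at ωB97M-V/def2-TZVP//B3LYP-D3(BJ)/def2-SVP in the gas phase lies 12.4 kcal/mol over the calculated value.

Zero-point energy is the vibrational energy that a molecule retains even in its lowest vibrational state. With that term included, the path shows a 7.6 kcal/mol barrier in electronic energy with zero-point energy above the reactant at its lowest located minimum at ωB97M-V/def2-TZVP//B3LYP-D3(BJ)/def2-SVP in the gas phase. Next comes a 6.9 kcal/mol barrier in enthalpy above the reactant at its lowest located minimum at ωB97M-V/def2-TZVP//B3LYP-D3(BJ)/def2-SVP in the gas phase. The harmonic treatment yields an 8.6 kcal/mol barrier in free energy (harmonic, 1 atm) above the reactant at its lowest located minimum at ωB97M-V/def2-TZVP//B3LYP-D3(BJ)/def2-SVP in the gas phase, and the change of standard state gives an 8.6 kcal/mol barrier in free energy (harmonic, 1 M) above the reactant at its lowest located minimum at ωB97M-V/def2-TZVP//B3LYP-D3(BJ)/def2-SVP in the gas phase. The treatment of the low modes gives an 8.4 kcal/mol barrier in free energy (low modes after Grimme, 1 atm) above the reactant at its lowest located minimum at ωB97M-V/def2-TZVP//B3LYP-D3(BJ)/def2-SVP in the gas phase, and its counterpart at the other standard state is an 8.4 kcal/mol barrier in free energy (low modes after Grimme, 1 M) above the reactant at its lowest located minimum at ωB97M-V/def2-TZVP//B3LYP-D3(BJ)/def2-SVP in the gas phase. Going from electronic energy to free energy (low modes after Grimme, 1 M) at B3LYP-D3(BJ)/def2-SVP in the gas phase moves the barrier, counted from the reactant at its lowest located minimum, by 0.8 kcal/mol, which counts as about the same.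

The minimum at the reactant end of the path is a starting point of its own, and from it the calculation counts a 7.6 kcal/mol barrier in electronic energy above the minimum at the reactant end of the path at ωB97M-V/def2-TZVP//B3LYP-D3(BJ)/def2-SVP in the gas phase.

The step leads to a reaction energy in electronic energy between the minima at the two ends of the path at ωB97M-V/def2-TZVP//B3LYP-D3(BJ)/def2-SVP in the gas phase that comes to -0.7 kcal/mol. Beside it stands a reaction energy in electronic energy between the minima at the two ends of the path at B3LYP-D3(BJ)/def2-SVP in the gas phase that comes to -1.2 kcal/mol. A third figure is a reaction energy in electronic energy between the separate, relaxed molecules of the two sides at ωB97M-V/def2-TZVP//B3LYP-D3(BJ)/def2-SVP in the gas phase that comes to -1.3 kcal/mol. The blind forecast of 2.0 kcal/mol for the reaction energy in electronic energy between the separate, relaxed molecules of the two sides at ωB97M-V/def2-TZVP//B3LYP-D3(BJ)/def2-SVP in the gas phase lies 3.3 kcal/mol over the calculated value.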